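`[Au+:6]<-1(<-[C:1]2N(C(C)C)C=CN2C(C)C)<-[CH:3]#[C:4]1CN[C:5](=[O:2])c1[nH]nc(c1Cc1ccc(C(=O)O)cc1)C`

On both sides of the step the pyrazole ring stays untouched: it keeps its methyl group, its benzyl group with a carboxylic acid at the para position of the benzene ring, and its bond to C5. The methylene group between C4 and the amide nitrogen also stays in place, as does the bond from C1 to Au6. The step is drawn here: `[Au+:6]<-1(<-[C:1]2N(C(C)C)C=CN2C(C)C)<-[CH:3]#[C:4]1CN[C:5](=[O:2])c1[nH]nc(c1Cc1ccc(C(=O)O)cc1)C>>[Au:6](<-[C:1]1N(C(C)C)C=CN1C(C)C)/[CH:3]=[C:4]1\C[NH+]=[C:5](c2[nH]nc(C)c2Cc2ccc(C(=O)O)cc2)[O:2]1`

What happens here is the attack of an amide oxygen on an alkyne bound to gold. The ligands of Au6 at the start include a diisopropyl imidazolylidene carbene. Opposite C1 on the metal sits the terminal alkyne C3-C4, held side-on, and the amide that carries O2 hangs from C4 through the methylene group. The complex is a singly charged cation, computed without a counterion. The amide nitrogen bears a hydrogen on both sides of the step. The neural network potential OrbMol v2 yielded both energies and geometries. By the drawing, C4-O2 forms, and Au6-C4 breaks, while C3-C4 drops from a triple to a double bond and O2-C5 from a double to a single bond. The new bond builds a five-membered ring from O2, C4, the methylene carbon, the nitrogen and C5, with a double bond from that nitrogen to C5, and Au6 remains on C3 as a vinyl gold.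

How far has each of the two bonds that form or break travelled at the saddle point? C4-O2 is 2.02 Å at the saddle and 1.48 Å after the step. Au6-C4 runs from 2.28 Å through 2.72 Å at the saddle point to 2.98 Å. Does the metal tighten its hold on C3 as it leaves C4? Au6-C3 measures 2.10 Å at the saddle point, against 2.22 Å before the step and 2.05 Å after the step. How does the geometry at C3 respond? The angle Au6-C3-C4 is 77° before the step, 106° at the saddle and 124° after the step. What happens to the carbon-carbon bond of the alkyne? C3-C4 measures 1.25 Å at the saddle, against 1.22 Å before the step and 1.31 Å after the step. Does the amide carbonyl feel the attack before the ring is complete? O2-C5 passes from 1.22 Å before the step to 1.24 Å in the transition structure and to 1.29 Å after the step.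

OrbMol v2 approximates ωB97M-V/def2-TZVPD, and a small network trained at that level on like steps corrected the electronic energies. Does the axis through the carbene and the metal survive the change at C3? At the transition state the angle C1-Au6-C3 is 179°, after the step 178°. Counting starts at the starting minimum, in gas-phase electronic energy. The path from the side-on alkyne to the ring passes over a saddle point 9.8 kcal/mol above the start. The barrier rests on one initial conformer. The end lies 2.3 kcal/mol below the start. The vinyl gold ring faces a return barrier of 12.1 kcal/mol. Only this step of the cycle was calculated.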